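`CC(C)[C:5]1=[CH:3][N:6](C)[C:8](=[O:1])[C:4]1=O`

Student: How high is the barrier of this step, and how far does that number differ from one level of theory to another?

Tutor: Let us start with the five-membered ring as drawn, and with what sits on it. N6 carries a methyl group and is bonded to C3, which bears a hydrogen, and to C8, a carbonyl carbon with O1 on it. C8 is bonded to C4, a second carbonyl carbon. C4 is bonded to C5, which bears the isopropyl group and is double-bonded to C3. Here is the whole step with its labels: `CC(C)[C:5]1=[CH:3][N:6](C)[C:8](=[O:1])[C:4]1=O>>CC(C)[C:5](/[CH:3]=[N:6]/C)=[C:4]=O.[C-:8]#[O+:1]`. As drawn, from left to right, this step is a loss of carbon monoxide from a pyrrole-2,3-dione to an imidoylketene.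

Now read the two sides against each other. C8 and O1 leave as carbon monoxide, and two ring bonds are lost with them: N6-C8 breaks, and C8-C4 breaks in the same step. In what remains, N6-C3 rises to a double bond, C5-C3 drops to a single bond, and C4-C5 rises to a double bond; in the carbon monoxide, C8-O1 rises to a triple bond. The product is an open chain with the methyl group still on N6 and the isopropyl group still on C5.

The saddle point and the minima on both sides were optimised at B3LYP-D3(BJ)/def2-SVP. Every other level is a single point on those geometries. What barrier does the geometry's own level give? What do the other levels give on the same geometries? In which direction, and by how much, does each differ from the geometry's own level?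

One convention for all that comes: unless the sentence names something else, read every energy as electronic energy at B3LYP-D3(BJ)/def2-SVP in the gas phase and every barrier as measured from the reactant at its lowest located minimum. For the climb to the saddle point, the calculation gives a 46.2 kcal/mol barrier in electronic energy above the reactant at its lowest located minimum at B3LYP-D3(BJ)/def2-SVP in the gas phase. A change of basis set alone yields a 41.0 kcal/mol barrier in electronic energy above the reactant at its lowest located minimum at B3LYP-D3(BJ)/def2-TZVP//B3LYP-D3(BJ)/def2-SVP in the gas phase. Next is another functional, taken with two basis sets. Its first basis set yields a 46.6 kcal/mol barrier in electronic energy above the reactant at its lowest located minimum at M06-2X/6-31G(d)//B3LYP-D3(BJ)/def2-SVP in the gas phase. Its second yields a 45.0 kcal/mol barrier in electronic energy above the reactant at its lowest located minimum at M06-2X/def2-TZVP//B3LYP-D3(BJ)/def2-SVP in the gas phase. One further functional remains, and the single point with it yields a 53.2 kcal/mol barrier in electronic energy above the reactant at its lowest located minimum at ωB97X-D/def2-SVP//B3LYP-D3(BJ)/def2-SVP in the gas phase.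

Now the two ends of the step, in the same order of levels. The geometry's own level has a reaction energy of 38.8 kcal/mol in electronic energy between the separate, relaxed molecules of the two sides at B3LYP-D3(BJ)/def2-SVP in the gas phase. The change of basis set brings a reaction energy of 29.6 kcal/mol in electronic energy between the separate, relaxed molecules of the two sides at B3LYP-D3(BJ)/def2-TZVP//B3LYP-D3(BJ)/def2-SVP in the gas phase. The pair of single points with the next functional brings a reaction energy of 34.1 kcal/mol in electronic energy between the separate, relaxed molecules of the two sides at M06-2X/6-31G(d)//B3LYP-D3(BJ)/def2-SVP in the gas phase and a reaction energy of 28.5 kcal/mol in electronic energy between the separate, relaxed molecules of the two sides at M06-2X/def2-TZVP//B3LYP-D3(BJ)/def2-SVP in the gas phase. The remaining level brings a reaction energy of 41.9 kcal/mol in electronic energy between the separate, relaxed molecules of the two sides at ωB97X-D/def2-SVP//B3LYP-D3(BJ)/def2-SVP in the gas phase.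

That leaves your question about the differences, so set each barrier beside the one at the geometry's own level, taking the levels in that order again. From B3LYP-D3(BJ)/def2-SVP to B3LYP-D3(BJ)/def2-TZVP//B3LYP-D3(BJ)/def2-SVP the barrier, counted from the reactant at its lowest located minimum, falls by 5.2 kcal/mol; both barriers are in electronic energy in the gas phase. Next, from B3LYP-D3(BJ)/def2-SVP to M06-2X/6-31G(d)//B3LYP-D3(BJ)/def2-SVP the barrier, counted from the reactant at its lowest located minimum, moves by 0.4 kcal/mol: the two values count as about the same; both barriers are in electronic energy in the gas phase. Then, from B3LYP-D3(BJ)/def2-SVP to M06-2X/def2-TZVP//B3LYP-D3(BJ)/def2-SVP the barrier, counted from the reactant at its lowest located minimum, falls by 1.2 kcal/mol; both barriers are in electronic energy in the gas phase. And for the remaining level, from B3LYP-D3(BJ)/def2-SVP to ωB97X-D/def2-SVP//B3LYP-D3(BJ)/def2-SVP the barrier, counted from the reactant at its lowest located minimum, rises by 7.0 kcal/mol; both barriers are in electronic energy in the gas phase.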